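`COC(OC)/[C:3](=[N:2]\C)[C:4](C)=[N+:1]=[N-:6]`

A methyl group sits on N2, a dimethoxymethyl group on C3 and a second methyl group on C4 in the reaction `COC(OC)/[C:3](=[N:2]\C)[C:4](C)=[N+:1]=[N-:6]>>COC(OC)[c:3]1[n:2](C)[n:6][n:1][c:4]1C`. On the left, N2 and C3 are joined by an imine double bond, and C4 is the carbon of a diazo group: a double bond joins C4 to N1, which carries the formal positive charge, and a second double bond joins N1 to N6, which carries the formal negative charge. A single bond joins C3 to C4, so the two unsaturated units stand side by side in one open chain of five atoms: N2, C3, C4, N1, N6. Across the imine double bond, the stereo marks of the drawing place the methyl group on N2 trans to C4 and cis to the dimethoxymethyl carbon, and N2 keeps a lone pair. The two ends of the chain are N2 and N6. Joining them gives the right-hand structure, a triazole: a five-membered ring of two carbon atoms and three nitrogen atoms in a row. N2-N6 forms, and no bond breaks. Nothing leaves, and the two structures are isomers. Written with alternating bonds, the ring has its double bonds at C3-C4 and N1-N6. N2-C3 and C4-N1 drop to single bonds, and C3-C4 rises to a double bond. N1-N6 is drawn double on both sides. Both formal charges are gone in the product, and the dimethoxymethyl group and the two methyl groups keep their places on N2, C3 and C4. How high is the barrier to this ring closure? Each number in a solvent rests on single points at the gas-phase geometries, in electronic energy at B3LYP-D3(BJ)/def2-SVP, and is set against the gas phase; the barrier is counted from the minimum at the reactant end of the path; up to 0.5 kcal/mol counts as about the same. The calculation gives a barrier of 4.5 kcal/mol in the gas phase. For acetonitrile, the conductor-like model raises the barrier by 0.3 kcal/mol; SMD lowers it by 0.1 kcal/mol: both count as about the same as in the gas phase. For toluene, the conductor-like model raises the barrier by 0.2 kcal/mol; SMD lowers it by 0.3 kcal/mol: both count as about the same as in the gas phase. In the conductor-like model the barrier comes out about the same in acetonitrile and in toluene: 0.1 kcal/mol apart. The charges are IAO charges. The labelled atoms are the ring atoms of the product as drawn, C3, C4, N1, N2 and N6, and the bonds that change at them are N2-N6, which forms, N2-C3 and C4-N1, which drop to single bonds, C3-C4, which rises to a double bond, and N1-N6, whose computed order changes though it is drawn double on both sides. At the transition state the labelled atoms bear 0.19 e less charge, signs aside, than at the reactant end of the path. Of every 100 steps computed alike whose labelled atoms bear over 0.10 e less charge, signs aside, at the transition state, acetonitrile in the conductor-like model lowers the barrier in 30, leaves it about the same in 35 and raises it in 35: this step is one of the 35 with about the same barrier; in SMD acetonitrile leaves this step's barrier about the same.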